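I start with what the forecaster could see. It had the drawn structures, the list of bonds that change, the level and the medium. It had no number from the calculation. I put myself in the same seat.

The reactant is `CC1NC(=O)C1O`, a ring of four atoms. With labels it is `C[CH:5]1[NH:3][C:1](=O)[CH:6]1O`. C1 is the carbonyl carbon. N3 sits next to it and carries a hydrogen. C5 bears the methyl group. C6 bears the hydroxyl group. The products are `C/[CH:5]=[CH:6]/O` and `[NH:3]=[C:1]=O`. I read off what must happen. C6-C1 breaks. C5-N3 breaks. C6-C5 rises to a double bond. N3-C1 rises to a double bond. The ring splits across into two fragments, and the four reacting atoms are the ring itself.

Now the forecaster's reasoning. The forecaster reasoned that both ring bonds would break in a single step, though unevenly. It reasoned that the substituents should decide which bond stretches more. The forecaster argued that a stretching C6-C1 would leave positive character on C6, and that the hydroxyl group there should support it. It thought that a stretching C5-N3 would put that character on C5, where only the methyl group could help. The forecaster concluded that C6-C1 should be the more stretched of the two at the transition state, with N3 expected to stay closer to C5. On the barrier, the forecaster reasoned that two single bonds would be given up against only partial repayment from the new double bonds, so it expected a costly step. On the position, the forecaster judged that both old bonds would be elongated and both new double bonds only partly made, so it expected a central transition state.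

I turn to the calculation, geometry before energy. The ring starts with a C6-C1 distance of 1.55 Å at the reactant end of the path and a C5-N3 distance of 1.48 Å. The saddle point shows C6-C1 at 1.72 Å and C5-N3 at 2.34 Å at the transition state. I want the bond orders next, and a convention goes with them: charges are IAO charges and bond orders are Wiberg bond orders in the IAO basis, at B3LYP-D3(BJ)/def2-SVP. The calculation gives a C6-C1 bond order of 0.61 at the transition state and a C5-N3 bond order of 0.20. In terms of progress, C6-C1 has covered 32% of the way to its product bond order, and C5-N3 has covered 79% of the way to its product bond order. As for the sequence, along the path C5-N3 changes before C6-C1. The charge on nitrogen goes from N3 with a charge of -0.35 e at the reactant end of the path to N3 with a charge of -0.58 e at the transition state. I check the shape of the path as well: along the path the bonds change in one stage.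

Now the energy, and its convention: what follows is electronic energy at ωB97M-V/def2-TZVP on geometries from B3LYP-D3(BJ)/def2-SVP in the gas phase wherever nothing else is named, with each barrier counted from the minimum at the reactant end of the path. The calculation gives a barrier of 48.3 kcal/mol in electronic energy above the minimum at the reactant end of the path at ωB97M-V/def2-TZVP//B3LYP-D3(BJ)/def2-SVP in the gas phase. Across the step it gives a reaction energy of 7.5 kcal/mol in electronic energy between the minima at the two ends of the path at ωB97M-V/def2-TZVP//B3LYP-D3(BJ)/def2-SVP in the gas phase.

I go through the guesses one at a time. On the carbon-carbon distance: the blind forecast of 2.20 Å for C6-C1 at the transition state came out 0.48 Å too long. On the carbon-nitrogen distance: the forecast of 1.95 Å for C5-N3 came out 0.39 Å too short. On the height: the blind forecast of 44.0 kcal/mol for the barrier in electronic energy above the minimum at the reactant end of the path at ωB97M-V/def2-TZVP//B3LYP-D3(BJ)/def2-SVP in the gas phase came out 4.3 kcal/mol too low. On the position along the path: the blind forecast that the transition state would be central holds: this is a central transition state.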